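A: In `CO[CH2:4]/[CH:6]=[CH:2]\[CH:9]=[CH:1]\c1ccccc1>>CO/[CH:4]=[CH:6]/[CH:2]=[CH:9]\[CH2:1]c1ccccc1`, H4-C1 has to form and H4-C4 has to break.

B: Where does H4 start, and where does it land?

A: H4 starts on C4, the carbon that carries the methoxy group, and lands on C1, the carbon that carries the phenyl ring. Between those two carbons runs the chain C4, C6, C2, C9, C1.

B: And the carbon-carbon bonds along that chain?

A: C4-C6 rises to a double bond and C2-C9 rises to a double bond. C6-C2 drops to a single bond and C9-C1 drops to a single bond. The step drawn here, read from left to right, is a [1,5]-sigmatropic hydrogen shift.

B: Which structures do the energies rest on?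

A: The saddle point and the minima on both sides were optimised at B3LYP-D3(BJ)/def2-SVP, and every other level is a single point on those geometries.

B: Two questions, then. How high is the barrier at that level, and how far does the number differ at the others? And what does the reaction energy read at each of them?

A: For the numbers, unless the sentence names something else, read every energy as electronic energy at B3LYP-D3(BJ)/def2-SVP in the gas phase and every barrier as measured from the reactant at its lowest located minimum. The climb to the saddle point comes out as a barrier of 33.2 kcal/mol at B3LYP-D3(BJ)/def2-SVP in the gas phase, in electronic energy, above the reactant at its lowest located minimum.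

B: What comes with the basis set changed?

A: Changing the basis set alone gives a barrier of 34.8 kcal/mol at B3LYP-D3(BJ)/def2-TZVP//B3LYP-D3(BJ)/def2-SVP in the gas phase, in electronic energy, above the reactant at its lowest located minimum.

B: And another functional on that basis set?

A: That combination brings a barrier of 36.6 kcal/mol at M06-2X/def2-TZVP//B3LYP-D3(BJ)/def2-SVP in the gas phase, in electronic energy, above the reactant at its lowest located minimum.

B: And the remaining level, with its own functional and its own basis set?

A: There the calculation has a barrier of 35.5 kcal/mol at ωB97X-D/6-311+G(d,p)//B3LYP-D3(BJ)/def2-SVP in the gas phase, in electronic energy, above the reactant at its lowest located minimum.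

B: Now the reaction energies, in the same order.

A: For the step as drawn, the sequence opens with a -2.2 kcal/mol reaction energy at B3LYP-D3(BJ)/def2-SVP in the gas phase, in electronic energy, between the reactant and the product, each at its lowest located minimum. The changed basis set brings a -1.6 kcal/mol reaction energy at B3LYP-D3(BJ)/def2-TZVP//B3LYP-D3(BJ)/def2-SVP in the gas phase, in electronic energy, between the reactant and the product, each at its lowest located minimum. The second functional on that basis set gives a -2.8 kcal/mol reaction energy at M06-2X/def2-TZVP//B3LYP-D3(BJ)/def2-SVP in the gas phase, in electronic energy, between the reactant and the product, each at its lowest located minimum. The remaining level closes it with a -3.2 kcal/mol reaction energy at ωB97X-D/6-311+G(d,p)//B3LYP-D3(BJ)/def2-SVP in the gas phase, in electronic energy, between the reactant and the product, each at its lowest located minimum.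

B: And the differences from the level of the geometries, in that order again?

A: Set against B3LYP-D3(BJ)/def2-SVP, B3LYP-D3(BJ)/def2-TZVP//B3LYP-D3(BJ)/def2-SVP raises the barrier, counted from the reactant at its lowest located minimum, by 1.6 kcal/mol; both barriers are in electronic energy in the gas phase.

B: The next one?

A: Set against B3LYP-D3(BJ)/def2-SVP, M06-2X/def2-TZVP//B3LYP-D3(BJ)/def2-SVP raises the barrier, counted from the reactant at its lowest located minimum, by 3.4 kcal/mol; both barriers are in electronic energy in the gas phase.

B: And the remaining one?

A: Set against B3LYP-D3(BJ)/def2-SVP, ωB97X-D/6-311+G(d,p)//B3LYP-D3(BJ)/def2-SVP raises the barrier, counted from the reactant at its lowest located minimum, by 2.3 kcal/mol; both barriers are in electronic energy in the gas phase.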